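`COC(OC)[C:7]#[N+:8][CH-:9]/[C:1](C)=[N:5]/C`

A dimethoxymethyl group sits on C7, a methyl group on C1 and a methyl group on N5 in the step drawn as `COC(OC)[C:7]#[N+:8][CH-:9]/[C:1](C)=[N:5]/C>>COC(OC)[c:7]1[n:5](C)[c:1](C)[cH:9][n:8]1`. As drawn, from left to right, this step is a ring closure of a C-imidoyl nitrile ylide to an imidazole. The reactant is an open chain of five atoms: C7, N8, C9, C1 and N5. C7 and N8 share a triple bond, and N8 carries a formal positive charge. Its neighbour C9 bears one hydrogen and a formal negative charge. C1 is joined to C9 by a single bond and to N5 by a double bond. The product is an uncharged imidazole, a five-membered ring that runs from C7 through N5, C1, C9 and N8 back to C7. The two ends of the chain meet: C7-N5 forms as the one new bond, and the drawing marks none that breaks. C9-C1 rises to a double bond. C1-N5 drops to a single bond. C7-N8, a triple bond in the reactant, is a ring bond in the imidazole, where C7 stands between the two nitrogens. N8 carries no group in the product, and C9 is the only ring carbon with a hydrogen. Each reaction energy is taken between the reactant and the product, each at its lowest located minimum; the comparison is of electronic energies in the gas phase; only the level of the energy changes: the geometries are those of B3LYP-D3(BJ)/def2-SVP. For this step the calculation gives a reaction energy of -68.6 kcal/mol at M06-2X/def2-TZVP and of -70.0 kcal/mol at ωB97M-V/def2-TZVP: the reaction energy shifts by -1.4 kcal/mol. Over 43 counted steps of this class, shifts run from -2.5 kcal/mol to -1.3 kcal/mol in eight cases of ten, with a median of -1.8 kcal/mol; this step is among those counted and lies inside that span. For a further step in this class, the estimate of the reaction energy at ωB97M-V/def2-TZVP is the value at M06-2X/def2-TZVP less 1.8 kcal/mol, usually to within 0.7 kcal/mol, as far as that span reaches from the median; that margin is on the change of level alone. This step by the rule: -68.6 kcal/mol less 1.8 kcal/mol comes to -70.4 kcal/mol, against -70.0 kcal/mol at ωB97M-V/def2-TZVP, a gap of 0.4 kcal/mol, inside the margin.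

How often such an estimate holds was counted on some computed cases of the class; for further cases it may hold less often.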